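Student: When people quote "the barrier" of one reaction step, which number do they mean?

Tutor: Several numbers can answer that, all correct, so begin with the drawing: `[N-:8]=[N+:7]=[O:9].C[C:5]#[C:2]c1ccc(F)cc1>>C[c:5]1[n:8][n:7][o:9][c:2]1-c1ccc(F)cc1`. On the left stands a chain of three atoms, N8, N7 and O9, with N7 in the middle, drawn with a positive charge on N7 and a negative charge on N8. Beside it stands an alkyne. Its C5 carries a methyl group, and its C2 carries a benzene ring with fluorine opposite the point of attachment. Now compare the right-hand side. Two new bonds form, O9-C2 and N8-C5, and the atoms C2, C5, N8, N7 and O9 make up a ring of five. The methyl group stays on C5, and the fluorinated ring stays on C2. C2-C5, drawn triple on the left, is part of that ring on the right.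

The step drawn here, read from left to right, is a 1,3-dipolar cycloaddition of nitrous oxide to an alkyne.

Three things are open. How high is the saddle point between the two ends? From where is it counted? And what happens to the number when the same structures go to another method?

To have a common footing, unless the sentence names something else, read every energy as electronic energy at ωB97M-V/def2-TZVP on geometries from B3LYP-D3(BJ)/def2-SVP in the gas phase and every barrier as measured from the separated molecules. The saddle point of this step then comes with a barrier of 30.1 kcal/mol in electronic energy above the separated molecules at ωB97M-V/def2-TZVP//B3LYP-D3(BJ)/def2-SVP in the gas phase.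

Now the starting point. Two partners offer two zeros: the molecules apart, and the complex they form once they have met. Taking that complex as the zero, the step has a barrier of 32.9 kcal/mol in electronic energy above the complex of the two partners at ωB97M-V/def2-TZVP//B3LYP-D3(BJ)/def2-SVP in the gas phase. The gap between the zeros can be put in numbers as well. Counted from the complex of the two partners the barrier in electronic energy at B3LYP-D3(BJ)/def2-SVP in the gas phase is 4.2 kcal/mol higher than counted from the separated molecules. One caution: in a basis of this size each partner borrows the other's basis functions once the two are close, which lowers the complex and the transition state by a few kcal/mol against the separated molecules (basis-set superposition).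

Next, keep the structures and change the method. One set of structures, the saddle point and the minima on both sides as optimised at B3LYP-D3(BJ)/def2-SVP, gives a barrier in electronic energy above the separated molecules in the gas phase of 24.6 kcal/mol at B3LYP-D3(BJ)/def2-SVP, 27.7 kcal/mol at B3LYP/6-31G(d), 27.7 kcal/mol at B3LYP-D3(BJ)/def2-TZVP, 30.3 kcal/mol at M06-2X/6-311+G(d,p) and 30.1 kcal/mol at ωB97M-V/def2-TZVP. Take each change in turn. From B3LYP-D3(BJ)/def2-SVP to B3LYP/6-31G(d)//B3LYP-D3(BJ)/def2-SVP the barrier, counted from the separated molecules, rises by 3.1 kcal/mol; both barriers are in electronic energy in the gas phase. Next, from B3LYP-D3(BJ)/def2-SVP to B3LYP-D3(BJ)/def2-TZVP//B3LYP-D3(BJ)/def2-SVP the barrier, counted from the separated molecules, rises by 3.1 kcal/mol; both barriers are in electronic energy in the gas phase. Finally, from B3LYP-D3(BJ)/def2-SVP to M06-2X/6-311+G(d,p)//B3LYP-D3(BJ)/def2-SVP the barrier, counted from the separated molecules, rises by 5.7 kcal/mol; both barriers are in electronic energy in the gas phase.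

Where does the step lead? The step shows a reaction energy of -39.6 kcal/mol in electronic energy between the minima at the two ends of the path at B3LYP-D3(BJ)/def2-SVP in the gas phase. The same step shows a reaction energy of -41.7 kcal/mol in electronic energy between the minima at the two ends of the path at ωB97M-V/def2-TZVP//B3LYP-D3(BJ)/def2-SVP in the gas phase.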